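In `CCC(=O)/[CH:9]=[CH:5]/[CH2:8][O:1][C:6](C)=[CH2:3]>>CCC(=O)[C@H:9]([CH2:3][C:6](C)=[O:1])[CH:5]=[CH2:8]` one bond has to be made, C3-C9, and one has to be broken, O1-C8. Both belong to the same chain of six atoms in the reactant `[CH2:3]=[C:6](C)[O:1][CH2:8]/[CH:5]=[CH:9]/C(=O)CC`, which runs C3, C6, O1, C8, C5, C9. C3 is the methylene end of a carbon-carbon double bond whose other atom, C6, carries a methyl group and the ether oxygen O1. O1 is joined through the methylene carbon C8 to C5, and C5 is doubly bonded to C9, which carries the carbonyl carbon of an ethyl ketone. C3 and C9 are thus the two ends of the chain, and the new carbon-carbon bond joins them, while O1-C8 lies at the centre of the chain, between its third and fourth atoms. The valences settle the other four bonds. O1 gives up C8, and C6-O1 rises to a double bond; C3 takes up C9, so C3-C6 drops to a single bond. On the other side of the chain, C8-C5 rises to a double bond and C5-C9 drops to a single bond. Each of the six atoms therefore stands at two of the changing bonds. No hydrogen atom moves: C3 and C8 remain methylene carbons, and C5 and C9 keep one hydrogen each, so reactant and product are isomers. The product `[CH2:8]=[CH:5][C@@H:9]([CH2:3][C:6](C)=[O:1])C(=O)CC` is open-chain as well. It holds two ketones, the one formed at C6, with its methyl group and O1, and the ethyl ketone carried over from the reactant, and C9 and C3 stand between the two carbonyl carbons. C9 is now a stereocentre, bearing a hydrogen, the ethyl ketone carbonyl, C3 and the vinyl group made of C5 and C8. At the saddle point the six reacting atoms form a ring of six atoms, and its shape is a boat, with the ethyl ketone carbonyl s-cis to the reacting C5-C9 double bond. How high is the barrier of this step? No structure was relaxed in a solvent: each number there rests on single points at the gas-phase geometries and is set against the gas phase; energies are electronic, at B3LYP-D3(BJ)/def2-SVP, the barrier counted from the minimum at the reactant end of the path; 0.5 kcal/mol or less counts as about the same. For this step the calculation gives a barrier of 28.2 kcal/mol in the gas phase. In acetonitrile the conductor-like model lowers the barrier by 0.7 kcal/mol and SMD lowers it by 0.2 kcal/mol: the second counts as about the same as in the gas phase. In toluene the conductor-like model lowers the barrier by 0.4 kcal/mol and SMD leaves it unchanged to the tenth of a kcal/mol: both count as about the same as in the gas phase. In the conductor-like model the barrier comes out about the same in acetonitrile and in toluene: 0.3 kcal/mol apart. The charges are IAO charges. The labelled atoms are C3, C6, O1, C8, C5 and C9 as drawn, and at them C3-C9 forms, O1-C8 breaks, C6-O1 and C8-C5 rise to double bonds, and C3-C6 and C5-C9 drop to single bonds. At the transition state the labelled atoms bear 0.15 e more charge, signs aside, than at the reactant end of the path. Take 100 steps computed alike whose labelled atoms bear over 0.10 e more charge, signs aside, at the transition state: acetonitrile in the conductor-like model lowers the barrier in 64 of them, leaves it about the same in 20 and raises it in 16; this step is among the 64 with the lower barrier; in SMD acetonitrile leaves this step's barrier about the same.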